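The reactant `[NH2:6][C:7](=O)[CH2:5][O:9][CH:8]=O` is a small chain with a functional group at each side of one methylene carbon. That carbon, C5, carries the ester oxygen O9 on one hand and the amide carbon C7 on the other. O9 is capped by the formyl carbon C8, which has its own carbonyl oxygen. C7 has a carbonyl oxygen too and bears the nitrogen N6, to which H6 is attached. With labels the step reads `O=[CH:8][O:9][CH2:5][C:7](=O)[NH2:6]>>O=[CH:8][CH2:5][OH:9].O=[C:7]=[NH:6]`.

Setting reactant and products side by side shows what has to change. C8-O9 breaks and C5-C8 forms, so the formyl group sits on carbon in the product where it sat on oxygen in the reactant. C5-C7 breaks, which separates the amide carbon and its nitrogen from the chain as `[NH:6]=[C:7]=O`. N6-H6 breaks and O9-H6 forms, which leaves a hydroxyl group on C5 in `O=[CH:8][CH2:5][OH:9]`. The reacting atoms H6, N6, C7, C5, C8 and O9 make up a ring of six at the saddle point.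

What would one expect from the drawings alone? The forecaster reasoned that breaking a carbon-carbon bond and a carbon-oxygen bond in a saturated framework should be costly. It thought that the new carbon-carbon bond would have to form in a tight three-centre arrangement around C5. The forecaster judged that the departing fragment would help somewhat, and that the hydrogen on nitrogen would not be acidic enough to ease the transfer. It therefore expected a very high barrier. On the hydrogen, the forecaster argued that O9 would take on alkoxide-like character as C8 leaves it, so that it should pull H6 strongly. It expected H6 to sit closer to oxygen than to nitrogen, with the bond to nitrogen stretched and the bond to oxygen the further along of the two.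

Now the geometry of the saddle point. For the heavy atoms the calculation gives C5-C8 at 1.68 Å at the transition state, C5-C7 at 2.15 Å and C8-O9 at 1.81 Å. The hydrogen is the next thing to locate, and the calculation places N6-H6 at 1.08 Å and O9-H6 at 1.53 Å. On the bond to nitrogen: the forecast of 1.35 Å for N6-H6 came out 0.27 Å too long. On the bond to oxygen: the forecast of 1.15 Å for O9-H6 came out 0.38 Å too short.

Lengths alone do not say how much of each bond is there. For that, bond orders are Wiberg bond orders in the IAO basis and charges are IAO charges, at B3LYP-D3(BJ)/def2-SVP on the data set's geometries. Around the carbon skeleton, C5-C7 stands at 67% of its change in bond order at the transition state, and C8-O9 stands at 69% of its change in bond order. For the new carbon-carbon bond, C5-C8 stands at 63% of its change in bond order. The two bonds to hydrogen stand apart from these three: N6-H6 stands at 22% of its change in bond order, and O9-H6 stands at 21% of its change in bond order. On these two bonds to H6: the blind forecast that O9-H6 would be further along than N6-H6 at the transition state does not hold: N6-H6 and O9-H6 are about equally far along at the transition state. Between skeleton and hydrogen, at the transition state, O9-H6 is less advanced than C8-O9, and at the transition state, N6-H6 is less advanced than C5-C7. How does O9 look while it holds so little of C8 and of H6? The calculation puts -0.55 e on O9 at the transition state, next to 0.30 e on H6. Over all five bonds, the several forming and breaking bonds have made 48% of their change in bond order on average, and the transition state is central.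

That leaves the energies. For these, the level is B3LYP-D3/TZVP in the gas phase and the energies are given in electronic energy, unless something else is named; a barrier is counted from the reactant as the data set optimised it on its own. The RGD1 data set gives the energies, at B3LYP-D3/TZVP; ours, on the set's geometries, are the bond orders and charges, at B3LYP-D3(BJ)/def2-SVP; the set assigned the saddle point to this reaction with a trained classifier, and it reports no path followed from it at a DFT level. The calculation gives a barrier in electronic energy at B3LYP-D3/TZVP in the gas phase (above the reactant as the data set optimised it on its own) that comes to 97.8 kcal/mol. On this height: the blind forecast of 72.0 kcal/mol for the barrier in electronic energy at B3LYP-D3/TZVP in the gas phase (above the reactant as the data set optimised it on its own) came out 25.8 kcal/mol too low. Comparing the two sides, the calculation finds a reaction energy in electronic energy at B3LYP-D3/TZVP in the gas phase (between the molecules of the two sides, each as the data set optimised it on its own) that comes to 26.3 kcal/mol. For the way back, from `O=CCO` and `N=C=O`, it gives a 71.6 kcal/mol reverse barrier in electronic energy at B3LYP-D3/TZVP in the gas phase (above the separate products, each as the data set optimised it on its own).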